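How close did a forecast made from the bare structures come to the calculation for this step?

Start with what the forecaster could see: the drawn structures and the bonds that change. It could see no number from the calculation. The step as drawn is `CO[c:5]1o[cH:4][cH:3][cH:6]1.CN(C)C(=O)C[CH:1]=[O:7]>>CO[C@:5]12O[C@H:4]([CH:3]=[CH:6]1)[C@H:1](CC(=O)N(C)C)[O:7]2`. The step drawn here, read from left to right, is a hetero-Diels-Alder reaction of a diene with a heterodienophile. Partner A is `CO[c:5]1[cH:6][cH:3][cH:4]o1`, which bears C3, C4, C5 and C6, and partner B is `CN(C)C(=O)C[CH:1]=[O:7]`, which bears C1 and O7.

Read the drawing atom by atom. C5 carries the methoxy group and is bonded to the ring oxygen, and C4 is the other ring carbon bonded to that oxygen. C1 is the aldehyde carbon, O7 is its oxygen, and a methylene links C1 to the dimethylamide group. Two bonds form, C4-C1 and C5-O7. In the drawn product C3-C6 rises to a double bond, while C4-C3, C6-C5 and C1-O7 each drop to a single bond. C5 then bears three oxygens: the methoxy oxygen, the ring oxygen and O7.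

The forecaster reasoned that the methoxy group and the ring oxygen would make partner A electron rich. It reasoned that the largest donor character would sit at the unsubstituted carbon C4. It judged that C1 would be the electrophilic end of the carbonyl. The forecaster expected C4 to attack C1 and positive character to build at C5 between its two oxygens. Negative character should build on O7, and that atom should close onto C5 late. The forecaster concluded that C4-C1 would form well ahead of C5-O7, with the first moderately advanced at the transition state and the second still long. The forecaster argued that the ring of partner A would have to surrender its stabilization and that an unactivated aliphatic aldehyde would be a weak partner. The methoxy donor should lower the barrier somewhat. The forecaster concluded that the transition state would be central overall, even with its two bonds at very different stages.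

Now to the calculation, one question at a time. Begin with the frontier orbitals, which place the HOMO of partner A at -5.5 eV at B3LYP-D3(BJ)/def2-SVP and the LUMO of partner B at -1.3 eV at B3LYP-D3(BJ)/def2-SVP. The opposite pairing involves the HOMO of partner B at -6.8 eV at B3LYP-D3(BJ)/def2-SVP and the LUMO of partner A at 0.7 eV at B3LYP-D3(BJ)/def2-SVP. Setting the two pairings side by side, the gap from the HOMO of partner A to the LUMO of partner B at B3LYP-D3(BJ)/def2-SVP, 4.2 eV, is smaller than the gap from the HOMO of partner B to the LUMO of partner A at B3LYP-D3(BJ)/def2-SVP, 7.5 eV.

Next come the energies, and here the level is ωB97X-D/def2-TZVP//B3LYP-D3(BJ)/def2-SVP in the gas phase, energies are told in electronic energy and a barrier is measured from the separated molecules, save where something else is named. The path computed for this step runs through the endo saddle point, though the exo one is lower in energy. For the balance of the whole step, the calculation has a reaction energy of -2.2 kcal/mol between the separate, relaxed molecules of the two sides, in electronic energy at ωB97X-D/def2-TZVP//B3LYP-D3(BJ)/def2-SVP in the gas phase. Between the two sides stands a barrier that comes to 16.2 kcal/mol above the separated molecules, in electronic energy at ωB97X-D/def2-TZVP//B3LYP-D3(BJ)/def2-SVP in the gas phase. The blind forecast of 23.0 kcal/mol for the barrier in electronic energy above the separated molecules at ωB97X-D/def2-TZVP//B3LYP-D3(BJ)/def2-SVP in the gas phase came out 6.8 kcal/mol too high.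

What does the top of that climb look like? The path has a single stage, and its saddle point has a single imaginary frequency of 316i cm-1. Of the stretching of the two forming bonds in the imaginary mode, C4-C1 makes up 64%. The optimised structure has a C4-C1 distance of 1.80 Å at the transition state. The forecast of 1.98 Å for C4-C1 came out 0.18 Å too long. For the carbon-oxygen bond, the same structure has a C5-O7 distance of 2.18 Å. The forecast of 2.50 Å for C5-O7 came out 0.32 Å too long. For scale, the path finishes with a C4-C1 distance of 1.57 Å at the product end of the path and a C5-O7 distance of 1.47 Å.

Lengths are one measure, and bond orders and charges are another. For these, the charges are IAO charges and the bond orders are of Wiberg's kind, in the IAO basis, at B3LYP-D3(BJ)/def2-SVP. The two new bonds stand at a bond order of 0.63 for C4-C1 at the transition state and a bond order of 0.22 for C5-O7. Around the ring of partner A the saddle point shows a bond order of 1.63 for C3-C6, a bond order of 1.17 for C4-C3 and a bond order of 1.19 for C6-C5. The carbonyl of partner B has a bond order of 1.32 for C1-O7.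

Compare the charges at the reactant end of the path and at the transition state, atom by atom. The calculation has -0.03 e on C4 at the reactant end of the path, then 0.03 e on C4 at the transition state. The aldehyde carbon carries 0.28 e on C1 at the reactant end of the path, then 0.15 e on C1 at the transition state. The carbon with the methoxy group carries 0.38 e on C5 at the reactant end of the path, then 0.49 e on C5 at the transition state. The aldehyde oxygen carries -0.40 e on O7 at the reactant end of the path, then -0.58 e on O7 at the transition state.

How far has each new bond come at the saddle point? C4-C1 has made 67% of its change in bond order, and C5-O7 has made 26% of its change in bond order. On average the two forming bonds stand at 46% of their change in bond order. On the look of the saddle point as a whole, the blind forecast that the transition state would be central holds: the saddle point is central.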